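`C[C:2]1=[C:7](C#N)[CH2:6]S[CH2:9]1`

In this ring, sulfur stands between C6 and C9, C2 carries a methyl group and C7 carries the group that varies. For the cyano member the reaction is drawn as `C[C:2]1=[C:7](C#N)[CH2:6]S[CH2:9]1>>C[c:2]1[c:7](C#N)[cH:6]s[cH:9]1.[H][H]`. H6-C6 and C9-H9 break, and H6-H9 forms. C6-C7 and C2-C9 gain double-bond character, and C7-C2 drops to a single bond. The ring ends as `Cc1cscc1C#N`.

The one change lies on C7, which bears neither departing hydrogen and stands next to C6. The cyano member has the cyano group directly on that carbon. The 3-cyanophenyl member, `CC1=C(c2cccc(C#N)c2)CSC1`, has a benzene ring there, with its cyano group further off.

The forecaster reasoned that a cyano group on C7 would be conjugated with the forming ring system. It expected that group to stabilise negative character at C6 and to help H6 depart, but probably mistook the site, since the group stabilises such a charge by conjugation at C9 and only inductively at C6. The forecaster thought the aryl ring would be twisted by the neighbouring methyl group and would offer weaker conjugation. It judged that the remote cyano group would communicate only weakly with C7. The forecaster concluded that the cyano member would have the lower barrier. It also guessed a figure for the gap.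

Unless the sentence names something else, read every energy as electronic energy at ωB97M-V/def2-TZVP on geometries from B3LYP-D3(BJ)/def2-SVP in the gas phase and every barrier as measured from the reactant at its lowest located minimum. The blind forecast that the cyano member would have the lower barrier does not hold: the barrier in electronic energy above the reactant at its lowest located minimum at ωB97M-V/def2-TZVP//B3LYP-D3(BJ)/def2-SVP in the gas phase for the 3-cyanophenyl member, 62.8 kcal/mol, is lower than that for the cyano member, 64.2 kcal/mol. As for the size of the gap, the blind forecast of 1.5 kcal/mol for the gap by which the cyano member would lie below the other, both barriers taken in electronic energy above the reactant at its lowest located minimum at ωB97M-V/def2-TZVP//B3LYP-D3(BJ)/def2-SVP in the gas phase, came out 2.9 kcal/mol too large. Between the two members, the barrier in electronic energy above the reactant at its lowest located minimum at ωB97M-V/def2-TZVP//B3LYP-D3(BJ)/def2-SVP in the gas phase of the cyano member lies 1.4 kcal/mol above that of the 3-cyanophenyl member.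

The group on C7 stands next to C6. The question at the transition state is then H6-C6, set beside C9-H9 on the other side of sulfur. H6-C6 at the transition state of the cyano member, 1.53 Å, and C9-H9, 1.56 Å, are about the same, and H6-C6 at the transition state of the 3-cyanophenyl member, 1.54 Å, and C9-H9, 1.55 Å, are about the same. By bond order is meant the Wiberg bond order in the IAO basis, at B3LYP-D3(BJ)/def2-SVP. In these terms, at the transition state of the cyano member, C9-H9 and H6-C6 are about equally far along, and C9-H9 and H6-C6 are about equally far along at the transition state of the 3-cyanophenyl member. The two members are about the same in the H6-H9 distance, the H6-C6 distance, the C9-H9 distance, the mean share of their change in bond order that the three forming and breaking bonds have made and the synchronicity, all at the transition state. Along the path, the transition state is central in both members.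

At the end of the step, with the thiophene ring and dihydrogen formed, the reaction energy in electronic energy between the separate, relaxed molecules of the two sides at ωB97M-V/def2-TZVP//B3LYP-D3(BJ)/def2-SVP in the gas phase for the 3-cyanophenyl member, 16.4 kcal/mol, and that for the cyano member, 17.1 kcal/mol, are about the same. The last comparison returns to the barriers: the barrier in electronic energy above the reactant at its lowest located minimum at B3LYP-D3(BJ)/def2-SVP in the gas phase for the 3-cyanophenyl member, 59.3 kcal/mol, is lower than that for the cyano member, 60.8 kcal/mol.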